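Question: which bonds change in `N#C[C@H:1]1[C:3](=O)[CH:2]=[C:9]1F>>N#C/[CH:1]=[C:9](/F)[CH:2]=[C:3]=O`, and what does the calculation give for the step? In the reactant the cyano group sits on C1, next to the carbonyl carbon C3, and the fluorine sits on C9, the ring carbon joined to C1 on the other side and double-bonded to C2. The step drawn here, read from left to right, is an electrocyclic ring opening of a cyclobutenone to a vinylketene. The reactant is a four-membered ring, a ketone with one ring double bond; the product is an open chain with the ketene at one end and the cyano group at the other. The one bond that breaks is C3-C1, between the carbonyl carbon and the cyano-bearing carbon. No new bond joins atoms that were apart on the reactant side. C3-C2 rises to a double bond, and C2 and C3 become the two carbons of the ketene. C9-C1 rises to a double bond, and C2-C9 drops to a single bond. C1 is a stereocentre on the reactant side; on the product side the cyano group and the fluorine stand trans across C9-C1 as drawn.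

Everything here is at B3LYP-D3(BJ)/def2-SVP in the gas phase, the geometries and harmonic frequencies too; a reaction energy here is the product side's energy less the reactant side's, taken between the reactant and the product, each at its lowest located minimum; the class is one in which one molecule becomes another; free energies are for ideal gases at 298.15 K, each species at 1 atm. This step's reaction energy: -13.3 kcal/mol in electronic energy, -15.0 kcal/mol in free energy; the correction is -1.7 kcal/mol. The entropy term alone comes to -1.2 kcal/mol: as many molecules leave as entered, and what changes is mostly vibration; beside the entropy term stands -0.5 kcal/mol of zero-point energy and thermal enthalpy. Over all 14,077 computed steps in which one molecule becomes another, whatever their class, none larger than 26 non-hydrogen atoms, the middle one of the corrections is 0.0 kcal/mol; four in five stay between -1.7 kcal/mol and +2.8 kcal/mol; for a step whose class is not counted, that gives: the electronic reaction energy as it stands, margin 2.8 kcal/mol. Counting this class alone, 919 steps give a median correction of -1.8 kcal/mol, four in five between -2.7 kcal/mol and -0.9 kcal/mol; the step told here stands inside that range. To estimate the reaction energy in free energy of a further step of this class, take 1.8 kcal/mol off its electronic reaction energy and allow 0.9 kcal/mol, as far as that range reaches from the median; what the margin covers is the correction's spread, not the error of a reaction energy. This step by the coarser rule: -13.3 kcal/mol unchanged, against -15.0 kcal/mol from the calculation, a gap of 1.7 kcal/mol, inside that rule's margin of 2.8 kcal/mol. The class's rule on this step: -13.3 kcal/mol less 1.8 kcal/mol gives -15.1 kcal/mol, 0.1 kcal/mol from the computed -15.0 kcal/mol, inside the class's margin of 0.9 kcal/mol; here the class's rule comes nearer.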